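What is going on in this step, and how high is the climb?

Let us read the drawing slowly, because the structures tell us a good deal: `N#Cc1cccc([N:4]=[N+:7]=[N-:6])c1.N#CC[CH:8]=[CH2:2]>>N#CC[C@@H:8]1[N:6]=[N:7][N:4](c2cccc(C#N)c2)[CH2:2]1`. On the left, N4 carries a benzene ring, and a cyano group sits on that ring meta to N4. N7 stands in the middle of the nitrogen chain, and N6 is its bare end, with no group on it. In the other molecule, C2 is a bare methylene end of the double bond. C8 is the other end of that double bond, and it carries a cyanomethyl group.

As drawn, from left to right, this step is a 1,3-dipolar cycloaddition of an azide to an alkene.

Partner A is `N#Cc1cccc([N:4]=[N+:7]=[N-:6])c1`, which bears N4, N6 and N7, and partner B is `[CH2:2]=[CH:8]CC#N`, which bears C2 and C8.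

Now compare the two sides of the drawing. Two bonds form, N4-C2 and N6-C8. C2-C8 drops to a single bond, and N4-N7 drops to a single bond. The product holds a five-membered ring, and C8 keeps its cyanomethyl group as a ring substituent.

What could one expect from the structures alone? The forecaster reasoned that the cyano group on the ring should pull electron density from N4. It reasoned that the substituent on C8 should leave C2 the electron-richer carbon, and that C2 should seek out N4, probably mistaking N4 for the electrophilic end, which in an azide is the bare end, here N6. The forecaster expected the open terminal carbon to bond sooner than the substituted one. It expected N4-C2 to be shorter and further along at the transition state, while N6-C8 would lag. The forecaster reasoned that this alkene lacks activation, and it expected the azide to help the climb only a little.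

Now let us go to the top of the path. The optimised structure has N4-C2 at 2.13 Å and N6-C8 at 2.13 Å at the transition state. For scale, the finished ring has an N4-C2 distance of 1.46 Å at the product end of the path and an N6-C8 distance of 1.49 Å. The blind forecast of 2.12 Å for N4-C2 at the transition state came out 0.01 Å too short, which counts as a hit. At C8, the forecast of 2.30 Å for N6-C8 came out 0.17 Å too long.

How far have the new bonds come? By bond order is meant the Wiberg bond order in the IAO basis, by charge the IAO charge, at B3LYP-D3(BJ)/def2-SVP. In these terms, the bond order of N4-C2 at the transition state, 0.34, and that of N6-C8, 0.37, are about the same. In the old framework, the same point shows a bond order of 1.54 for C2-C8 at the transition state and a bond order of 1.39 for N4-N7. The two forming bonds have made 36% of their change in bond order on average, and the calculation assigns the step a synchronicity of 0.97 at the transition state. The blind forecast that N4-C2 would be further along than N6-C8 at the transition state stays open: the calculation does not settle it. The saddle point is early, and the path runs in one stage.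

Which partner gives electrons on the way up? Partner B has given up 0.05 e of charge at the transition state, and partner A has taken up 0.05 e of charge at the transition state. Among the frontier orbitals, the gap from the HOMO of partner A to the LUMO of partner B at B3LYP-D3(BJ)/def2-SVP, 6.7 eV, is larger than the gap from the HOMO of partner B to the LUMO of partner A at B3LYP-D3(BJ)/def2-SVP, 5.7 eV.

That brings us to the height of the climb. The level is ωB97M-V/def2-TZVP//B3LYP-D3(BJ)/def2-SVP in the gas phase, the energies are given in electronic energy and a barrier is counted from the complex of the two partners, unless something else is named. The calculation gives a 23.5 kcal/mol barrier at ωB97M-V/def2-TZVP//B3LYP-D3(BJ)/def2-SVP in the gas phase, in electronic energy, above the complex of the two partners. The blind forecast of 22.5 kcal/mol for the barrier in electronic energy above the complex of the two partners at ωB97M-V/def2-TZVP//B3LYP-D3(BJ)/def2-SVP in the gas phase came out 1.0 kcal/mol too low, which counts as a hit.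

What does it cost to bend each partner into shape? The electronic distortion energy of partner A at B3LYP-D3(BJ)/def2-SVP in the gas phase, 22.5 kcal/mol, is larger than that of partner B, 7.9 kcal/mol. Against this cost stands an electronic interaction energy of -18.9 kcal/mol between the two distorted partners at the transition state at B3LYP-D3(BJ)/def2-SVP in the gas phase.

Where does the step end? The path closes with a reaction energy of -25.6 kcal/mol at ωB97M-V/def2-TZVP//B3LYP-D3(BJ)/def2-SVP in the gas phase, in electronic energy, between the minima at the two ends of the path.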